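`[CH:9]#[CH:1].N[CH:8]([OH:7])[CH3:4]`

Let us start with the bookkeeping, and you can tick each bond off against the drawing. C4-C1 forms and H7-C9 forms. O7-H7 breaks and C8-C4 breaks. The two partners are `[CH:9]#[CH:1]` and `N[CH:8]([OH:7])[CH3:4]`, and what leaves the reaction is `N[CH:8]=[O:7]` and `[CH2:9]=[CH:1][CH3:4]`.

Look at what that means for each partner. In the amino alcohol, C8 carries four things: the amino group, the hydroxyl oxygen O7 with its hydrogen H7, the methyl carbon C4, and one hydrogen of its own. The methyl group C4 goes over to C1 of the alkyne, and H7 goes over to C9. What remains around C8 is drawn with a double bond to O7, so C8-O7 rises to a double bond. In the alkyne, the triple bond C1-C9 is drawn as a double bond in the product.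

How are the reacting atoms arranged at the saddle point? Count them round: C8, O7, H7, C9, C1, C4, and back to C8. The reacting atoms form a ring of six atoms.

Now the open questions. Where on the path does the transition state lie? Does the methyl group travel while the hydrogen travels, or does one of them go and the other wait? And how high is the top?

Two conventions, then we walk. For the energies, the level is B3LYP-D3(BJ)/def2-SVP in the gas phase and the energies are given in electronic energy, unless something else is named; a barrier is counted from the complex of the two partners. For the bonds, by bond order is meant the Wiberg bond order in the IAO basis.

Begin at the reactant end, and keep your eye on the four labelled distances around the ring, above all on what C4 is still attached to. In the calculation, 3% into the stretch of the path in which the bonds change, the electronic energy at B3LYP-D3(BJ)/def2-SVP in the gas phase stands at 35.4 kcal/mol above the complex of the two partners; H7-C9 is 2.02 Å long (bond order 0.03), C4-C1 is 2.51 Å long (0.03), O7-H7 is 0.97 Å long (0.82), C8-C4 is 1.80 Å long (0.88).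

Where is the top? On this path the transition state comes at 43% of the stretch of the path in which the bonds change. Its height comes out as a barrier of 75.0 kcal/mol in electronic energy above the complex of the two partners at B3LYP-D3(BJ)/def2-SVP in the gas phase. Right beside it belongs the second level, which yields a barrier of 84.6 kcal/mol in electronic energy above the complex of the two partners at ωB97M-V/def2-TZVP//B3LYP-D3(BJ)/def2-SVP in the gas phase.

Step over the top now, and ask yourself two things. To which carbon does the methyl group C4 belong there? And where does H7 stand, between O7 and C9? The computed path has this: 51% into the stretch of the path in which the bonds change, the electronic energy at B3LYP-D3(BJ)/def2-SVP in the gas phase stands at 72.7 kcal/mol above the complex of the two partners; H7-C9 is 1.89 Å long (bond order 0.08), C4-C1 is 1.88 Å long (0.67), O7-H7 is 1.02 Å long (0.69), C8-C4 is 2.35 Å long (0.20).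

You can set those four pairs of values against the ones from the reactant end yourself, bond by bond.

That leaves the question of sequence. What does the methyl side do relative to the hydrogen side? On the breaking side, along the path O7-H7 lags behind C8-C4. And for the two new bonds, along the path C4-C1 changes before H7-C9.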